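In `C[OH:1]`, O1 carries a methyl group and the hydrogen H1. In `C=[N:8][N:9](C)C`, N8 carries a methylene end through a double bond and is joined by a single bond to N9, and N9 carries two methyl groups. The oxygen thus starts with one methyl group and one hydrogen, and the two nitrogens start joined to each other.

Which bonds have to change? The reaction as drawn tells: `C[OH:1].C=[N:8][N:9](C)C>>C[NH:9]C.C=[N:8][O:1]C`. H1 moves from O1 to N9, and O1 takes the place of N9 on N8, so `C[NH:9]C` and `C=[N:8][O:1]C` come out. N9-H1 forms and O1-N8 forms; O1-H1 breaks and N8-N9 breaks. Two bonds form and two break. Each starting molecule gives up one bond, and each product holds one new bond: N9-H1 stands in `C[NH:9]C`, O1-N8 in `C=[N:8][O:1]C`. No bond to carbon changes, so the methylene end stays on N8 and the methyl group stays on O1. The reacting atoms O1, H1, N9 and N8 form a ring of four atoms at the transition state.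

What stays open is how this runs along the path. Where does the transition state lie, how high does it stand, and do the bonds change together or one after the other? What follows is electronic energy at B3LYP-D3(BJ)/def2-SVP in the gas phase wherever nothing else is named, with each barrier counted from the complex of the two partners. Likewise, the bond orders are of Wiberg's kind, in the IAO basis.

The atoms to watch are H1, with its bonds to O1 and N9, and N8, with its bonds to O1 and N9. 25% into the stretch of the path in which the bonds change, the electronic energy at B3LYP-D3(BJ)/def2-SVP in the gas phase stands at 58.5 kcal/mol above the complex of the two partners; N9-H1 is 1.11 Å long (bond order 0.62), O1-N8 is 2.17 Å long (0.14), O1-H1 is 1.47 Å long (0.24), N8-N9 is 1.49 Å long (0.94).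

Where, then, is the transition state? The transition state lies at 56% of the stretch of the path in which the bonds change, and judged by how far the bond changes have come, the transition state is late. What do the four bonds look like at that spot? 56% into the stretch of the path in which the bonds change, the electronic energy at B3LYP-D3(BJ)/def2-SVP in the gas phase stands at 72.7 kcal/mol above the complex of the two partners; N9-H1 is 1.03 Å long (bond order 0.80), O1-N8 is 1.93 Å long (0.46), O1-H1 is 1.77 Å long (0.08), N8-N9 is 1.81 Å long (0.58).

How high is this saddle point? The calculation gives a barrier in electronic energy above the complex of the two partners at B3LYP-D3(BJ)/def2-SVP in the gas phase that comes to 72.7 kcal/mol, and beside it a barrier in electronic energy above the complex of the two partners at ωB97M-V/def2-TZVP//B3LYP-D3(BJ)/def2-SVP in the gas phase that comes to 78.9 kcal/mol.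

Do the bonds change together or one after the other? Along the path the bonds change in one stage. The two bonds at H1 are the pair to take up next: along the path O1-H1 and N9-H1 change together. Set against the two bonds at N8, along the path O1-H1 changes before O1-N8, and along the path N8-N9 lags behind N9-H1.

The next place to look is N8, with its bonds to O1 and N9, toward the close of the stretch. 98% into the stretch of the path in which the bonds change, the electronic energy at B3LYP-D3(BJ)/def2-SVP in the gas phase stands at 46.7 kcal/mol above the complex of the two partners; N9-H1 is 1.01 Å long (bond order 0.88), O1-N8 is 1.54 Å long (0.91), O1-H1 is 2.01 Å long (0.02), N8-N9 is 2.19 Å long (0.13).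

The point at 98% of that stretch is not the path's end: its energy stands 28.9 kcal/mol above the minimum at the product end of the path. The calculation finds a reaction energy in electronic energy between the minima at the two ends of the path at B3LYP-D3(BJ)/def2-SVP in the gas phase that comes to 17.8 kcal/mol.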